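How high is the barrier to turning this amide? Start with the drawing, and read it atom by atom.

`Clc1cc(Cl)[cH:1][c:7]([C:6]([N:2]2[CH2:3]Cn3nc(-c4ccccn4)cc3[CH2:5]2)=[O:4])c1`

You see a benzene ring with chlorines at both meta positions, joined through C7 to the carbonyl carbon C6. C6 carries O4 and also N2, and N2 sits in a saturated ring fused to a pyrazole, with a pyridine ring attached at the far end of that pyrazole. What moves here? The motion is a rotation about the carbon-nitrogen bond in a tertiary amide. C3 and C5 are the ring methylenes bonded to N2, and C5 also touches a pyrazole carbon. The source of the structures and energies is OrbMol v2, a neural network potential. A forecaster's reading of the drawing comes next, and you can test its reasoning.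

The forecaster took C6-N2 for the partial double bond of a tertiary benzamide and reasoned that turning it had to break the overlap between the nitrogen lone pair and the carbonyl. At the saddle point, N2 was expected to pyramidalize and the bond to stretch. The aryl group seemed to weaken the barrier by competing for the carbonyl's electrons and by straining the starting form, while the meta chlorines were thought to push the other way only a little. The fused ring appeared to tie C3 and C5 back from the aryl group and to resist pyramidalization somewhat. With C5 beside an aromatic carbon and C3 beside an ordinary methylene, the rotamers looked about equal in energy, and the pyridyl group seemed too remote to matter. Because nothing surrounded the molecule to stabilize the polar amide, the forecaster lowered the estimate and committed to a single figure.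

Now turn to the calculation. The potential aims to copy ωB97M-V with def2-TZVPD. What did it find? Energies are gas-phase electronic energy, counted from the starting form. It locates a saddle point 11.6 kcal/mol above the start. The barrier comes from a single starting conformer. The guess of 14.5 kcal/mol for the barrier came out 2.9 kcal/mol too high. The end lies at 0.1 kcal/mol against the start, which counts as level.

Which neighbour stands by O4? The side of O4 is held by C5 at the outset and by C3 at the finish. At the outset the torsion O4-C6-N2-C3 is about 155°, at the top 61°, at the finish about 10°. The torsion O4-C6-N2-C5 moves from about 0° through -60° at the top to about -170°. At the top both groups on N2 lean toward O4, one on each face of the carbonyl plane.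

What happens at the axis itself? At the top C6-N2 comes to 1.44 Å; it is 1.37 Å at the outset and 1.36 Å at the finish. The guess for the axis at the saddle point, 1.45 Å, came out 0.01 Å too long. And at the nitrogen? The total of the bond angles around N2 reads about 330° at the top, against 356° at the outset and 360° at the finish.

Does the aryl ring sit still? A turn about C6-C7 comes with the motion. The tilt about C6-C7, counted from flat, goes from about 50° at the outset to about 0° at the top and to about 55° at the finish. C6-C7 passes from 1.50 Å through 1.49 Å at the top to 1.50 Å. What remains open? Only one of the two ways over the top was calculated.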